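`[BH3-:1][NH3+:6].C[Si](C)(C)C[N:7]=[CH2:5]`

On one partner a trimethylsilylmethyl group sits on the imine nitrogen N7, and C5, at the other end of the double bond, is a methylene end; on the other partner, H6 sits on the nitrogen N6 and H1 on the boron B1, with N6 and B1 bonded to each other, in the reaction `[BH3-:1][NH3+:6].C[Si](C)(C)C[N:7]=[CH2:5]>>[BH2:1][NH2:6].C[Si](C)(C)C[NH:7][CH3:5]`.

The step drawn here, read from left to right, is a transfer of two hydrogens from an amine borane to an imine.

The amine borane on the left is drawn with a formal positive charge on N6 and a formal negative charge on B1, while the imine beside it is uncharged. The right side holds two uncharged molecules: a small boron-nitrogen molecule built on B1 and N6, and a secondary amine in which C5 has become a methyl group. On the product side, H6-N7 and H1-C5 are the two new bonds. H6-N6 and B1-H1 are gone. The C5-N7 bond drops to a single bond.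

Geometries, harmonic frequencies and energies are all computed at B3LYP-D3(BJ)/def2-SVP in the gas phase; in this class two molecules become two others; the two reaction energies told here are taken between the separate, relaxed molecules of the two sides, as the product side's energy less the reactant side's; free energies are for ideal gases at 298.15 K, each species at 1 atm. In electronic energy the reaction energy is -28.9 kcal/mol, in free energy -27.5 kcal/mol: this step's correction comes to +1.4 kcal/mol. The correction splits into +1.5 kcal/mol from zero-point energy and thermal enthalpy and -0.1 kcal/mol from the entropy term. Whatever the class, over 2,071 computed steps in which two molecules become two others, the largest with 23 non-hydrogen atoms, the corrections centre on a median of +1.9 kcal/mol, with four in five between +0.1 kcal/mol and +3.7 kcal/mol; without a class to go by, the estimate is the electronic reaction energy plus 1.9 kcal/mol, give or take 1.8 kcal/mol. A step run backwards has the opposite correction, though, so that estimate holds only for steps like those counted. Among 127 counted steps of this class the median correction is +1.8 kcal/mol; +1.1 kcal/mol to +2.8 kcal/mol holds four in five; this step lies inside that range. The finer rule puts the reaction energy in free energy of a further step of the class at its electronic reaction energy plus 1.8 kcal/mol, margin 1.0 kcal/mol, that range's farthest reach from its median; the two margins come from how far the corrections scatter; the error of the level itself is in neither. Here the rule by the count of molecules yields -27.0 kcal/mol and the calculation -27.5 kcal/mol: a gap of 0.5 kcal/mol, inside that rule's margin of 1.8 kcal/mol. The class's rule yields -28.9 kcal/mol plus 1.8 kcal/mol, that is -27.1 kcal/mol, and leaves 0.4 kcal/mol to the computed -27.5 kcal/mol: inside the class's margin of 1.0 kcal/mol; of the two the class's rule lands nearer.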